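Start with what is drawn, and with nothing else. The reactant `COC(OC)[N:5]1[CH2:8][CH2:6][C:1]1=O` holds a four-membered ring. N5 carries the dimethoxymethyl group as its one substituent outside the ring, so the two methoxy groups sit on a carbon attached to N5. C1, next to N5, carries the carbonyl oxygen. C6 and C8 are plain methylene carbons with nothing on them but hydrogen. C8 is bonded to N5 and C6 is bonded to C1, so the ring runs from N5 through C8, C6 and C1 and back to N5.

What has to change can be read off as well. C6-C1 breaks and C8-N5 breaks, which are two opposite bonds of the ring. C6-C8 rises to a double bond, and N5-C1 rises to a double bond. The carbonyl oxygen stays on C1, and the dimethoxymethyl group stays on N5. The fragments that leave are `COC(N=C=O)OC` and `C=C`.

As drawn, from left to right, this step is a [2+2] cycloreversion of a beta-lactam to an alkene and an isocyanate.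

What might one expect from these structures alone? The forecaster concluded that no intermediate was plausible between the two ends, and that the path should run in one stage through one transition state. The forecaster reasoned that the nitrogen lone pair already fed the carbonyl. It reasoned that this would leave the link between N5 and C1 partly prepared. From that the forecaster inferred that C6-C1 would change first and that C8-N5 would give way only then. The forecaster argued that both ring bonds would be largely broken at the transition state, with only partial compensation from the new pi bonds. It thought that this cost would fix the height of the barrier. The forecaster expected the transition state to sit about midway along the path, with neither ring bond gone.

All of that needs checking, one question at a time. The first question is the shape of the path. The blind forecast that the path would run in one stage holds: the path runs in one stage.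

A number is worth little until its terms are stated. Energies are given in electronic energy at B3LYP-D3(BJ)/def2-SVP in the gas phase, unless something else is named, and a barrier is counted from the minimum at the reactant end of the path. Bond orders are Wiberg bond orders in the IAO basis.

What has to be looked at on the climb is the pair of ring bonds, each with its length and its bond order. 49% into the stretch of the path in which the bonds change, the electronic energy at B3LYP-D3(BJ)/def2-SVP in the gas phase stands at 53.6 kcal/mol above the minimum at the reactant end of the path; C6-C1 is 1.75 Å long (bond order 0.68), C8-N5 is 2.14 Å long (0.46).

That is one point on the way, and a careful reader asks for the summit next. Where does it lie? The transition state comes at 63% of the stretch of the path in which the bonds change. Its place among the bond changes needs a judgment of its own. The blind forecast that the transition state would be central does not hold: judged by how far the bond changes have come, the transition state is late.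

How high is that summit? The climb to it comes out as a 57.5 kcal/mol barrier in electronic energy above the minimum at the reactant end of the path at B3LYP-D3(BJ)/def2-SVP in the gas phase. Can a single method be trusted with such a figure? A second method gives a 59.2 kcal/mol barrier in electronic energy above the minimum at the reactant end of the path at ωB97M-V/def2-TZVP//B3LYP-D3(BJ)/def2-SVP in the gas phase. The blind forecast of 42.0 kcal/mol for the barrier in electronic energy above the minimum at the reactant end of the path at B3LYP-D3(BJ)/def2-SVP in the gas phase was 15.5 kcal/mol too low.

Do the two ring bonds change together, or one after the other? To ask this properly, each bond needs its own mark on the stretch. C6-C1 reaches half of its change at 62% of the stretch of the path in which the bonds change, and C8-N5 reaches half of its change at 48% of that stretch. On the sequence, the blind forecast that C6-C1 would change before C8-N5 along the path has the numbers leaning against it: they put C8-N5 ahead, though not by enough on every measure for a firm call.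

One more look at the same two ring bonds is needed, close to where the stretch runs out. What remains of them there? 99% into the stretch of the path in which the bonds change, the electronic energy at B3LYP-D3(BJ)/def2-SVP in the gas phase stands at 42.2 kcal/mol above the minimum at the reactant end of the path; C6-C1 is 2.31 Å long (bond order 0.08), C8-N5 is 2.41 Å long (0.02).

At 99% of that stretch the path is not yet at its end: the energy there lies 28.4 kcal/mol above the minimum at the product end of the path. The calculation gives a reaction energy of 13.8 kcal/mol in electronic energy between the minima at the two ends of the path at B3LYP-D3(BJ)/def2-SVP in the gas phase.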